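As drawn, the step is `N1(CCCC1)c1c[c:5]c2c(Oc3c(cccc3Cl)C(=O)N2C[CH:8]=[CH2:7])c1>>[c:5]12[C@@H:8](CN3c1c(Oc1c(cccc1C3=O)Cl)cc(N1CCCC1)c2)[CH2:7]`. C5 is a ring carbon with an open valence. On one side it has a ring carbon bearing hydrogen, and on the other the ring carbon that carries the amide nitrogen. That nitrogen also carries the methylene group of the allyl chain. The next atom out is C8, which holds one hydrogen and a double bond to C7, a terminal methylene. The pyrrolidine nitrogen is attached to the same ring as C5, at the carbon two bonds away from it. In kind, the step is a five-membered ring closure by an aryl radical onto an allyl group. So C8-C5 has to form, and C7-C8 drops to a single bond, which leaves C7 as a methylene carbon with the open valence in the product.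

How close do C8 and C5 come at the transition state, and how far has the alkene bond stretched there? The computation finds a C8-C5 separation of 2.33 Å at the transition state, with C7-C8 at 1.34 Å at the saddle point. For C7-C8, the two sides of the step give a C7-C8 distance of 1.32 Å at the path's start and C7-C8 at 1.48 Å at the end of the path. The new bond comes to C8-C5 at 1.53 Å at the end of the path.

Now the energies. For these, gas-phase electronic energy is meant, measured from the minimum at the start of the path. The source of both energies and geometries is OrbMol v2, which is a neural network potential. How high is the climb to the transition state? This step has a barrier of 2.4 kcal/mol. And where does the step finish? For the whole step, the calculation reports a reaction energy that comes to -33.2 kcal/mol from the first minimum to the last. The path was traced from a single initial conformer. The potential was built to copy ωB97M-V with def2-TZVPD.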